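`[H]/[N:8]=[CH:6]/[CH:7](N)[N:9](N)[NH:3]C>>C/[N:3]=[N:9]/N.N/[CH:7]=[CH:6]/[NH2:8]` One chain carries an imine end, a carbon bearing an amino group, and a hydrazine part with an amino group and a methylamino group; it splits into a triazene and a diaminoethene. N8-H3 forms, N3-H3 and N9-C7 break. Of the bond between the amino-bearing carbon and the central hydrazine nitrogen, the N-H bond of the methylamino group and the new N-H bond at the imine nitrogen, which has come furthest at the transition state?

The starting chain is `[H]/[N:8]=[CH:6]/[CH:7](N)[N:9](N)[NH:3]C`, the triazene is `C/[N:3]=[N:9]/N` and the diaminoethene is `N/[CH:7]=[CH:6]/[NH2:8]`. For these two fragments, the product end of the path is one complex in which the product molecules lie side by side.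

The Wiberg bond orders (IAO basis, at B3LYP-D3(BJ)/def2-SVP) of the bonds that change, each at the reactant end of the path, at the transition state and at the product end: N8-H3 0.02, 0.25, 0.87; N3-H3 0.88, 0.65, 0.05; N9-C7 0.94, 0.33, 0.00; N9-N3 1.00, 1.27, 1.75; C7-C6 0.97, 1.34, 1.77; N8-C6 1.99, 1.52, 1.12. The reacting atoms form a ring of six atoms at the transition state, in which the hydrogen H3 crosses from the methylamino nitrogen to the imine nitrogen while the chain parts at the carbon next to the imine carbon; among the bonds that form or break the one furthest along at the transition state is N9-C7, which breaks, at 64% of its change in bond order; the one least far along is N8-H3, which forms, at 27%. Over the bonds that form or break (N8-H3, N3-H3 and N9-C7), and not over those that only change their order, the synchronicity at the transition state comes to 0.69; at 1 all of them would have gone through the same share of their change in bond order.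

Atom by atom, the IAO charge, at B3LYP-D3(BJ)/def2-SVP, in e at the reactant end of the path, the transition state, the product end: H3 0.23, 0.22, 0.24; N3 -0.33, -0.23, -0.22; N9 -0.12, -0.14, -0.03; C7 0.08, -0.04, -0.11; C6 0.07, -0.04, -0.10; N8 -0.42, -0.48, -0.51. C7 is the carbon that bears the amino group and is tied to the hydrazine nitrogen N9, and C6 is its neighbour, the imine carbon; among the named atoms C7 and C6 have become more negative on the way to the transition state, by 0.12 e and 0.11 e, more than any other. N3 is the nitrogen that holds the methyl group and the hydrogen H3, and on the way to the transition state N3 has become more positive by 0.10 e: the largest such shift among the named atoms. Reactant end of the path, transition state, product end: in that order, the sum of the Wiberg orders of the changing bonds that end at one atom: C7 (N9-C7 and C7-C6): 1.91, 1.67, 1.77, the transition state's the lowest of the three; C6 (C7-C6 and N8-C6): 2.96, 2.86, 2.89, the transition state's neither the lowest nor the highest of the three by as much as 0.10; N3 (N3-H3 and N9-N3): 1.88, 1.92, 1.80, the transition state's neither the lowest nor the highest of the three by as much as 0.10.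

For the splitting of the chain at N9-C7 with the hydrogen H3 passed across the ring, the calculation gives a barrier in electronic energy above the minimum at the reactant end of the path at ωB97M-V/def2-TZVP//B3LYP-D3(BJ)/def2-SVP in the gas phase that comes to 38.2 kcal/mol.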